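`C[C:2](=C(N)N)[C:4]#[CH:3]`

Let us start with the bonds. One new bond has to be made: C2-C3 forms. No drawn bond breaks outright. Take the reactant `C[C:2](=C(N)N)[C:4]#[CH:3]` and find the labels. C2 is the carbon that carries the methyl group, and it is double-bonded to the carbon bearing the two amino groups. C4 hangs on C2, and C3 is the terminal alkyne carbon, the one with the hydrogen.

What does closing that bond do? C3 is already joined to C4, and C4 to C2, so a ring of three carbons closes. You see it in the product `C[C@@:2]1(C(N)=[NH2+])[CH:3]=[C-:4]1`. In the same step C4-C3 drops to a double bond, the bond from C2 to the carbon bearing the two amino groups drops to a single bond, and one of that carbon's C-N bonds rises to a double bond. Read the formal charges as drawn: C4 ends with a negative charge, and one nitrogen of the side group ends as a positive iminium nitrogen. At the saddle point the reacting atoms C2, C3 and C4 form a ring of three atoms.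

Now you need an energy, and an energy always belongs to a convention. Throughout, barriers are counted from the minimum at the reactant end of the path; unless something else is named they are given in electronic energy, in the gas phase, at B3LYP-D3(BJ)/def2-SVP. The saddle point and the minima on both sides were optimised at that level, and every other level is a single point on those geometries.

How high is the climb at the geometry's own level? The calculation gives a barrier of 58.2 kcal/mol in electronic energy above the minimum at the reactant end of the path at B3LYP-D3(BJ)/def2-SVP in the gas phase. And where does the path end? The calculation gives a reaction energy of 41.4 kcal/mol in electronic energy between the minima at the two ends of the path at B3LYP-D3(BJ)/def2-SVP in the gas phase.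

Keep the functional and the basis set, and take the dispersion term away. What is left? For the climb the calculation gives a barrier of 58.6 kcal/mol in electronic energy above the minimum at the reactant end of the path at B3LYP/def2-SVP//B3LYP-D3(BJ)/def2-SVP in the gas phase. For the product end it gives a reaction energy of 42.0 kcal/mol in electronic energy between the minima at the two ends of the path at B3LYP/def2-SVP//B3LYP-D3(BJ)/def2-SVP in the gas phase. As for the term itself, at B3LYP-D3(BJ)/def2-SVP, in electronic energy, the D3(BJ) dispersion term moves the barrier, counted from the minimum at the reactant end of the path, by 0.5 kcal/mol, which counts as about the same.

Now change the functional and the basis set. How does the number move? The calculation gives a barrier of 55.5 kcal/mol in electronic energy above the minimum at the reactant end of the path at ωB97M-V/def2-TZVP//B3LYP-D3(BJ)/def2-SVP in the gas phase. For the two ends of the path it gives a reaction energy of 38.4 kcal/mol in electronic energy between the minima at the two ends of the path at ωB97M-V/def2-TZVP//B3LYP-D3(BJ)/def2-SVP in the gas phase. Set against the geometry's own level, going from B3LYP-D3(BJ)/def2-SVP to ωB97M-V/def2-TZVP//B3LYP-D3(BJ)/def2-SVP, in electronic energy in the gas phase, lowers the barrier, counted from the minimum at the reactant end of the path, by 2.7 kcal/mol.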